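`C[C@@H:6]1[O:7][CH:1]=[C:8]1[N+](=O)[O-]`

Which bonds have to be made and broken at O7, C6, C1 and C8 in `C[C@@H:6]1[O:7][CH:1]=[C:8]1[N+](=O)[O-]>>C/[CH:6]=[C:8](\[N+](=O)[O-])[CH:1]=[O:7]`?

As drawn, from left to right, this step is a four-electron ring opening of a 2H-oxete.

Start with the one bond that breaks: O7-C6, a single bond between the ring oxygen and the ring carbon that bears the methyl group. No new pair of atoms is joined anywhere in this step, and the other three changes are changes of order among atoms already bonded to each other. O7-C1 rises to a double bond. C8-C6 rises to a double bond. C1-C8 drops to a single bond.

Now look at the reactant on which those four changes fall. Its ring has four members, running O7, C1, C8, C6 and back to O7. C1 carries one hydrogen and is joined to C8 by the ring's one double bond. C8 carries the nitro group, whose nitrogen bears a formal positive charge and whose single-bonded oxygen bears a formal negative one, and the molecule as a whole is neutral. C6 is the one stereocentre, with a hydrogen and the methyl group on it besides its two ring bonds. All four reacting atoms belong to the ring, while the nitro group and the methyl group are substituents on it, and the bonds that attach them stay as drawn.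

The product is an open chain: C1 is now an aldehyde carbon with O7 as its carbonyl oxygen, and C8, holding the nitro group, is doubly bonded to C6, which bears its hydrogen and its methyl group. As drawn, the methyl group and the aldehyde carbon stand on opposite sides of that new double bond.

Counted from the reactant at its lowest located minimum; in this class one molecule passes through the saddle point; all at B3LYP-D3(BJ)/def2-SVP in the gas phase, the geometries and harmonic frequencies too. Zero-point energy is what a molecule's vibrations keep at absolute zero; a barrier takes in its change from starting point to saddle point. 19.0 kcal/mol in electronic energy, 17.1 kcal/mol with zero-point energy: a correction of -1.9 kcal/mol. Over 212 counted reactions of the class: a median of -1.8 kcal/mol, -2.0 kcal/mol to -1.3 kcal/mol for four in five. Taking 1.8 kcal/mol off the electronic barrier of each of these reactions gave the one with zero-point energy to within 0.5 kcal/mol in at least four cases in five: the margin to keep. For this reaction the median correction gives 17.2 kcal/mol, the computed barrier 17.1 kcal/mol: a gap of 0.1 kcal/mol, inside the margin.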